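Read off the drawn structures, the two partners carry their substituents directly on the reacting atoms. In `Br[C:9]#[N+:3][O-:6]` the carbon C9 bears a bromine and is triply bonded to N3, which holds a formal positive charge and is joined to the negatively charged O6. In `O=C1C=CC(=O)[CH:8]=[C:1]1Br` the ring double bond C1-C8 has a bromine on C1 and a hydrogen on C8, and each of these two carbons sits next to a carbonyl group of the six-membered ring. The product `O=C1C=CC(=O)[C@H:8]2[O:6][N:3]=[C:9](Br)[C@@:1]12Br` shows what has to happen. C9-C1 forms and O6-C8 forms. C9-N3 drops to a double bond, and C1-C8 drops to a single bond. At the transition state the reacting atoms form a ring of five atoms, made up of C9, N3, O6, C8 and C1.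

What the drawing leaves open is the height of the saddle point, and, with two molecules meeting, a further matter: from which starting point is that height counted, and how does the figure depend on the level applied to the same geometries?

A convention is needed at this point: the level is ωB97M-V/def2-TZVP//B3LYP-D3(BJ)/def2-SVP in the gas phase and the energies are given in electronic energy, unless something else is named; a barrier is counted from the separated molecules. Under that convention the computed result is a barrier of 9.3 kcal/mol in electronic energy above the separated molecules at ωB97M-V/def2-TZVP//B3LYP-D3(BJ)/def2-SVP in the gas phase.

Two molecules that meet offer a second starting point for the same climb. From which other zero can it be counted? For this one the calculation finds a barrier of 15.9 kcal/mol in electronic energy above the complex of the two partners at ωB97M-V/def2-TZVP//B3LYP-D3(BJ)/def2-SVP in the gas phase. How wide is the gap between the two zeros at the level of the geometry itself? Here counted from the complex of the two partners the barrier in electronic energy at B3LYP-D3(BJ)/def2-SVP in the gas phase is 8.9 kcal/mol higher than counted from the separated molecules. The depth of the complex is no sharp number here: in a double-zeta basis close partners borrow each other's basis functions, and that lowers both the complex and the transition state by a few kcal/mol against the separated molecules.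

The remaining question concerns the level of theory. Side by side, on the geometries optimised at B3LYP-D3(BJ)/def2-SVP, the saddle point's and those of the minima on both sides, the barrier in electronic energy above the separated molecules in the gas phase comes to 4.6 kcal/mol at B3LYP-D3(BJ)/def2-SVP, 5.0 kcal/mol at PBE0-D3(BJ)/def2-SVP, 7.5 kcal/mol at PBE0-D3(BJ)/def2-TZVP, 13.4 kcal/mol at ωB97X-D/def2-TZVP and 9.3 kcal/mol at ωB97M-V/def2-TZVP. Each entry can also be read as a displacement from the geometry's own level. For the other functional, set against B3LYP-D3(BJ)/def2-SVP, PBE0-D3(BJ)/def2-SVP//B3LYP-D3(BJ)/def2-SVP moves the barrier, counted from the separated molecules, by 0.4 kcal/mol, which counts as about the same, both in electronic energy in the gas phase. Next in the series, set against B3LYP-D3(BJ)/def2-SVP, PBE0-D3(BJ)/def2-TZVP//B3LYP-D3(BJ)/def2-SVP raises the barrier, counted from the separated molecules, by 2.9 kcal/mol, both in electronic energy in the gas phase. For the last of the three comparisons, set against B3LYP-D3(BJ)/def2-SVP, ωB97X-D/def2-TZVP//B3LYP-D3(BJ)/def2-SVP raises the barrier, counted from the separated molecules, by 8.8 kcal/mol, both in electronic energy in the gas phase.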